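On seeing `[H]/[N:6]=[C:8]([CH:1]=O)\[C:3](C)=[C:7](\C)O>>C[C:7](O)([CH:1]=O)[C:3](C)=[C:8]=[NH:6]`, the forecaster thought of a shift of the formyl group from one end of a three-carbon chain to the other. What can be read off the drawing before any judgement? In the reactant the formyl carbon C1 is bonded to C8, the imine carbon, which also carries N6. C8 is joined to C3, which bears a methyl group and is double-bonded to C7, and C7 holds a hydroxyl group and a methyl group. In the product C1 is bonded to C7, next to that hydroxyl group, and C8 stands between C3 and N6 as a cumulated carbon. So C7-C1 forms and C8-C1 breaks, while C8-C3 rises to a double bond and C7-C3 drops to a single bond.

What has to be asked next is how these changes share the work. The forecaster pictured C1 bridging C8 and C7 with partial bonds to both at once. What would the product cost? The forecaster judged the cumulated carbon at C8 poorly stabilised and expected a clearly uphill step. The forecaster reasoned that an uphill step should have a late transition state, with C1 displaced toward C7. The barrier was expected to draw on two sources: the migration of a carbon fragment across three atoms with partial bonds on both sides, and the poorly stabilised product on top. The forecaster guessed one length for the forming C7-C1 bond and a greater one for the breaking C8-C1 bond.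

Three things now have to be known: a height, two lengths and the state of the bonds at the top of the path. A height needs a frame: the level is B3LYP-D3(BJ)/def2-SVP in the gas phase and the energies are given in electronic energy, unless something else is named; a barrier is counted from the minimum at the reactant end of the path. How high is the top? The calculation gives an 80.3 kcal/mol barrier in electronic energy above the minimum at the reactant end of the path at B3LYP-D3(BJ)/def2-SVP in the gas phase. The blind forecast of 40.0 kcal/mol for the barrier in electronic energy above the minimum at the reactant end of the path at B3LYP-D3(BJ)/def2-SVP in the gas phase was 40.3 kcal/mol too low. And the two ends of the path? They stand apart by a reaction energy of 19.9 kcal/mol in electronic energy between the minima at the two ends of the path at B3LYP-D3(BJ)/def2-SVP in the gas phase.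

A height leaves open where C1 stands on its way, so the distances come next. The path opens with C8-C1 at 1.51 Å at the reactant end of the path, and the optimised structure has C8-C1 at 1.80 Å at the transition state. The forecast of 2.20 Å for C8-C1 was 0.40 Å too long. The yardstick for the new bond is C7-C1 at 1.53 Å at the product end of the path. Against that stands C7-C1 at 1.85 Å at the transition state. The forecast of 2.00 Å for C7-C1 was 0.15 Å too long, which counts as a hit.

Distances leave open how much bonding remains, and that needs a measure of its own: by bond order is meant the Wiberg bond order in the IAO basis, by charge the IAO charge. Around the migrating carbon the calculation finds a bond order of 0.55 for C7-C1 at the transition state and a bond order of 0.55 for C8-C1. The chain and its nitrogen show a bond order of 1.19 for C8-C3, a bond order of 1.11 for C7-C3 and a bond order of 2.04 for C8-N6. What of the migrating carbon's charge? The path opens with a charge of 0.26 e on C1 at the reactant end of the path, and the optimised structure has a charge of 0.17 e on C1 at the transition state.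

Is there any intermediate stop to reckon with? Along the path the bonds change in one stage. How far have the two bonds come? C7-C1 stands at 59% of its change in bond order at the transition state, and C8-C1 stands at 46% of its change in bond order. On average the two forming and breaking bonds stand at 53% of their change in bond order, with a synchronicity of 0.88 at the transition state. One question remains, the position of the transition state on the path. The blind forecast that the transition state would be late does not hold: the transition state is central.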